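The bonds to be made and broken stand in `COC(=O)c1ccc([C@H:7]2[CH:9]=[CH:2][CH2:1][O:6][S@:5]2=O)cc1>>COC(=O)c1ccc(/[CH:7]=[CH:9]/[CH:2]=[CH2:1])cc1.O=[S:5]=[O:6]`. C7-S5 breaks and C1-O6 breaks. C7-C9 rises to a double bond, C2-C1 rises to a double bond, O6-S5 rises to a double bond, and C9-C2 drops to a single bond. Nothing on that list joins two atoms that stand apart in the reactant.

What does the reactant look like around these bonds? Its ring holds six atoms: going round, they are C7, C9, C2, C1, O6 and S5. C7 carries a hydrogen and a benzene ring, and that benzene ring bears a methyl ester group in the para position. C9 and C2 are the two alkene carbons of the ring, C1 is a methylene, and S5 carries one further oxygen outside the ring. All six ring bonds are on the list: two break and four change their order.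

What comes apart from what? S5 leaves with O6 and its second oxygen as sulfur dioxide, `O=[S:5]=[O:6]`. The four carbons C7, C9, C2 and C1 stay in one chain, the diene `[CH2:1]=[CH:2]/[CH:9]=[CH:7]/c1ccc(C(=O)OC)cc1`, with the aryl group on C7 and a methylene end at C1. The diene is drawn with the aryl group and C2 trans across C7-C9. C7 and S5 are stereocentres in the reactant, and neither stays one in the products.

What shape does the step pass through? In the calculation the reacting atoms at the saddle point form a ring of six atoms, and the shape is endo.

How high is the barrier to this loss of sulfur dioxide? No structure was relaxed in a solvent: each number there rests on single points at the gas-phase geometries and is set against the gas phase; energies are electronic, at B3LYP-D3(BJ)/def2-SVP, the barrier counted from the minimum at the reactant end of the path; 0.5 kcal/mol or less counts as about the same. The calculation assigns the step a barrier of 18.1 kcal/mol in the gas phase. In the conductor-like model acetonitrile lowers the barrier by 0.9 kcal/mol and toluene lowers it by 0.5 kcal/mol: the second counts as about the same as in the gas phase. In SMD acetonitrile lowers the barrier by 1.0 kcal/mol and toluene lowers it by 0.5 kcal/mol: the second counts as about the same as in the gas phase. For each solvent the two continuum models, the conductor-like one and SMD, give barriers within 0.5 kcal/mol of each other.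

By charge is meant the IAO charge. The labelled atoms as drawn are C7, which bears the aryl group, the carbons C9, C2 and C1, and then S5 and O6; at them C7-S5 breaks, C1-O6 breaks, C7-C9 rises to a double bond, C2-C1 rises to a double bond, O6-S5 rises to a double bond and C9-C2 drops to a single bond. At the transition state the labelled atoms bear about as much charge, signs aside, as at the reactant end of the path. In every 100 steps computed alike whose labelled atoms bear about as much charge, signs aside, at the transition state, acetonitrile in the conductor-like model lowers the barrier in 46, raises it in 18 and leaves it about the same in 36: this step belongs to the 46 with the lower barrier; in SMD acetonitrile lowers this step's barrier.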